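How far apart do two kinds of calculation put the barrier of this step, and what do I allow for on a next step of its kind? Let us begin with the groups at the reacting atoms in `C[CH:4]=O.[H]/N=[C:3](/N)[N:7](C)N>>C[NH:7]N.[H]/N=[C:3](/N)[C:4](C)=O`: C4 carries a methyl group, a doubly bonded oxygen and H4, while C3 carries an imine nitrogen, an amino group and N7, and N7 itself carries a methyl group and an amino group. A class here gathers steps in which the same bonds change; in this step a carbon-carbon bond forms, a hydrogen-nitrogen bond forms, a carbon-hydrogen bond breaks and a carbon-nitrogen bond breaks; its fellow members are steps that start from two molecules, from a public data set, recomputed here. The sorting looks at the changing bonds and at which of them share an atom, at nothing beyond in the molecules; the members hold up to 10 non-hydrogen atoms.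

One reactant is acetaldehyde, with H4 as its aldehyde hydrogen. The other is a guanidine, with C3 as its central carbon and N7 as its substituted nitrogen. Both are neutral as drawn. Now follow the atoms. C4-H4 breaks, and H4 passes to N7, where N7-H4 forms. N7-C3 breaks, and C4 takes the place of N7 on C3, where C3-C4 forms. At the saddle point, the reacting atoms C3, C4, H4 and N7 form a ring of four atoms. In the products, C4 is a ketone carbon bonded to C3, C3 is an amidine carbon, and N7 bears the former H4 in methylhydrazine.

Electronic energies in the gas phase, barriers from the separated molecules; both levels on geometries from B3LYP-D3(BJ)/def2-SVP. The barrier of this step: 66.2 kcal/mol at B3LYP-D3(BJ)/def2-SVP; 71.3 kcal/mol at ωB97M-V/def2-TZVP; the move, +5.1 kcal/mol. Among the 130 steps of its class computed alike the median move is +4.6 kcal/mol; between +3.1 kcal/mol and +6.4 kcal/mol lie eight of ten: this step lies inside that span. For a next step of this class computed alike, add the class's median to its barrier at B3LYP-D3(BJ)/def2-SVP and allow 1.8 kcal/mol either way for the barrier at ωB97M-V/def2-TZVP: eight of ten or more of the counted steps lay inside. Taken as it is, this step's barrier at B3LYP-D3(BJ)/def2-SVP misses the one at ωB97M-V/def2-TZVP by 5.1 kcal/mol; adding the median gives 70.8 kcal/mol and leaves 0.5 kcal/mol: within the allowance. This step is itself among the 130 steps counted.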